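Two bonds have to be made in `CS(=O)(=O)[N:2]=[N+:5]=[N-:6].C/[CH:1]=[CH:3]\CO>>CS(=O)(=O)[N:2]1[N:5]=[N:6][C@@H:1](C)[C@H:3]1CO`: N2-C3 and N6-C1. No bond is drawn as broken outright, but the drawing does demand changes of order: N2-N5 drops to a single bond, and C3-C1 drops to a single bond. N5-N6 is drawn double on both sides, and a sceptic notes that and moves on. Now check the labels instead of taking them on trust. N2 is the azide nitrogen that carries the methylsulfonyl group, N5 is the central nitrogen, and N6 is the terminal one. C1 is the alkene carbon with the methyl group, and C3 is the alkene carbon with the hydroxymethyl group. So the sulfonyl-bearing nitrogen ends up joined to the carbon with the hydroxymethyl group, and the terminal nitrogen to the carbon with the methyl group. In the drawn product N2, N5, N6, C1 and C3 make up a ring of five atoms.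

The step drawn here, read from left to right, is a 1,3-dipolar cycloaddition of an azide to an alkene.

What the drawing leaves open is the path: where the transition state lies, how high it stands, and what the new bonds look like there. Any energy needs a stated footing: unless something else is named, barriers are counted from the complex of the two partners and given in electronic energy, in the gas phase, at B3LYP-D3(BJ)/def2-SVP. Talk of how far a bond has changed needs its own: by bond order is meant the Wiberg bond order in the IAO basis. The path runs in one stage.

Start at the reactant end and walk towards the product end. Where along the way does the transition state lie? The transition state is reached at 40% of the stretch of the path in which the bonds change.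

Take the atoms at that spot: how far does N2 stand from C3, and N6 from C1? At 40% of the stretch of the path in which the bonds change, the electronic energy at B3LYP-D3(BJ)/def2-SVP in the gas phase is 19.7 kcal/mol above the complex of the two partners, with N2-C3 at 2.18 Å (bond order 0.27), N6-C1 at 2.18 Å (0.34). And how far, on average, have the bond changes come there? Judged by how far the bond changes have come at the transition state, 32% on average (under 40% early, over 60% late), the transition state is early; the per cent of the stretch says where it lies on the way, which is another measure.

How high is the barrier, then, at each of the two levels? The calculation gives a 19.7 kcal/mol barrier above the complex of the two partners, in electronic energy at B3LYP-D3(BJ)/def2-SVP in the gas phase, alongside a 24.3 kcal/mol barrier above the complex of the two partners, in electronic energy at ωB97M-V/def2-TZVP//B3LYP-D3(BJ)/def2-SVP in the gas phase.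

Now N2 and C3 again, and N6 and C1: where do they stand at a point on the product side of the transition state? At 73% of the stretch of the path in which the bonds change, the electronic energy at B3LYP-D3(BJ)/def2-SVP in the gas phase is 8.3 kcal/mol above the complex of the two partners, with N2-C3 at 1.87 Å (bond order 0.65), N6-C1 at 1.79 Å (0.75). The path goes on beyond the point at 73% of that stretch: the energy there is still 28.2 kcal/mol above the minimum at the product end of the path. The computed figure for the whole step is a reaction energy of -19.9 kcal/mol between the minima at the two ends of the path, in electronic energy at B3LYP-D3(BJ)/def2-SVP in the gas phase.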